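The reaction as drawn is `CC(C)/[CH:8]=[S+:6]/[O-:2].CS/[CH:9]=[CH:3]/C>>CS[C@H:9]1[O:2][S:6][C@@H:8](C(C)C)[C@@H:3]1C`. In the sulfine, C8 carries an isopropyl group and a hydrogen and is double-bonded to S6; S6 bears the formal positive charge and carries O2, which bears the formal negative one. In the alkene, C9 carries a methylthio group and C3 a methyl group, and each also has one hydrogen. The product is a five-membered ring running through C9, O2, S6, C8 and C3. Two bonds form, C8-C3 and O2-C9, so the carbon with the isopropyl group meets the carbon with the methyl group, and the oxygen meets the carbon with the sulfur substituent. C8-S6 drops to a single bond, and C3-C9 drops to a single bond.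

The step drawn here, read from left to right, is a 1,3-dipolar cycloaddition of a sulfine (a thiocarbonyl oxide) to an alkene. This sulfine has two forms, and this step starts from the one with the larger group on carbon across from the oxygen; its barrier and reaction energy count from that form alone.

The transition state is exo, and its reacting atoms form a ring of five atoms. Endo and exo go by the alkene's methyl group here, and not by its thioether group. How high does that saddle point stand above the two molecules, and what becomes of that height as the energy is counted in other ways? Here the level is ωB97M-V/def2-TZVP//B3LYP-D3(BJ)/def2-SVP in the gas phase, energies are told in electronic energy and a barrier is measured from the separated molecules, save where something else is named. On that footing the calculation finds a barrier of 12.0 kcal/mol above the separated molecules, in electronic energy at ωB97M-V/def2-TZVP//B3LYP-D3(BJ)/def2-SVP in the gas phase.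

Zero-point energy is the vibrational energy that a molecule keeps even in its lowest vibrational state. With that term included, the saddle point stands at a barrier of 13.8 kcal/mol above the separated molecules, in electronic energy with zero-point energy at ωB97M-V/def2-TZVP//B3LYP-D3(BJ)/def2-SVP in the gas phase. Enthalpy comes next, with a barrier of 12.9 kcal/mol above the separated molecules, in enthalpy at ωB97M-V/def2-TZVP//B3LYP-D3(BJ)/def2-SVP in the gas phase. Going from electronic energy to enthalpy at B3LYP-D3(BJ)/def2-SVP in the gas phase moves the barrier, counted from the separated molecules, by 0.9 kcal/mol: the two values count as about the same.

How far does the step to free energy carry the figure? The calculation places the saddle point at a barrier of 27.8 kcal/mol above the separated molecules, in free energy (harmonic, 1 atm) at ωB97M-V/def2-TZVP//B3LYP-D3(BJ)/def2-SVP in the gas phase. Going from electronic energy to free energy (harmonic, 1 atm) at B3LYP-D3(BJ)/def2-SVP in the gas phase raises the barrier, counted from the separated molecules, by 15.8 kcal/mol. The treatment of the low modes is the next choice, and it brings a barrier of 28.2 kcal/mol above the separated molecules, in free energy (low modes after Grimme, 1 atm) at ωB97M-V/def2-TZVP//B3LYP-D3(BJ)/def2-SVP in the gas phase.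

The standard state is the remaining choice on the free-energy side. The harmonic treatment then comes to a barrier of 25.9 kcal/mol above the separated molecules, in free energy (harmonic, 1 M) at ωB97M-V/def2-TZVP//B3LYP-D3(BJ)/def2-SVP in the gas phase. The treatment after Grimme comes to a barrier of 26.4 kcal/mol above the separated molecules, in free energy (low modes after Grimme, 1 M) at ωB97M-V/def2-TZVP//B3LYP-D3(BJ)/def2-SVP in the gas phase.

What remains is where the step leads, the closed ring. The ring closure comes with a reaction energy of -30.1 kcal/mol between the minima at the two ends of the path, in electronic energy at ωB97M-V/def2-TZVP//B3LYP-D3(BJ)/def2-SVP in the gas phase. The geometry calculation shows a reaction energy of -34.0 kcal/mol between the minima at the two ends of the path, in electronic energy at B3LYP-D3(BJ)/def2-SVP in the gas phase.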